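The alkene `FC(F)(F)C(F)(F)[CH:7]=[CH2:9]` carries a pentafluoroethyl group on C7, along with one hydrogen, while C9 is a methylene end with two hydrogens. Its partner, the peroxy acid `FC(F)(F)[C:2](=[O:4])[O:3][OH:6]`, carries a trifluoromethyl group on the carbonyl carbon C2. C2 also holds the carbonyl oxygen O4 and the peroxy oxygen O3, and O3 is joined to O6, which bears the hydrogen H6. The pentafluoroethyl group is bonded directly to an alkene carbon and the trifluoromethyl group directly to the carbonyl carbon; neither group is bonded to C9 or O6.

On the product side stand the epoxide `FC(F)(F)C(F)(F)[C@@H:7]1[CH2:9][O:6]1` and the acid `FC(F)(F)[C:2]([OH:4])=[O:3]`. The epoxide is a three-membered ring of two carbons and one oxygen. Reading the labels across the arrow, the ring oxygen is O6, the atom that began on the peroxy acid. C7 and C9 are its two carbons, and C7 keeps the pentafluoroethyl group and is the one stereocentre drawn in the epoxide. In the other product, the former H6 stands on O4, and O3, once the peroxy oxygen, is the carbonyl oxygen of the acid: the two oxygens on C2 have exchanged roles.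

Counted across the arrow, three bonds form and two break. C9-O6 and C7-O6 are the new bonds to the transferred oxygen, and H6-O4 is the new bond to hydrogen; O6-O3 and O6-H6 are lost. C9-C7 drops to a single bond, O3-C2 rises to a double bond and C2-O4 drops to a single bond. O6 thus gives up both of the bonds it started with and ends bonded to two carbons.

No structure was relaxed in a solvent: each number there rests on single points at the gas-phase geometries and is set against the gas phase; energies are electronic, at B3LYP-D3(BJ)/def2-SVP, the barrier counted from the complex of the two partners; 0.5 kcal/mol or less counts as about the same. For this step the calculation gives a barrier of 21.0 kcal/mol in the gas phase. In the conductor-like model acetonitrile lowers the barrier by 4.6 kcal/mol and toluene lowers it by 2.4 kcal/mol. In SMD acetonitrile lowers the barrier by 4.8 kcal/mol and toluene lowers it by 2.1 kcal/mol. Which of the two continuum models is used, the conductor-like one or SMD, moves the barrier by no more than 0.5 kcal/mol for either solvent. By charge is meant the IAO charge. The named atoms are the alkene carbons C7 and C9, the carbonyl carbon C2, the oxygens O3, O4 and O6, and the hydrogen H6; at them C9-O6, C7-O6 and H6-O4 form, O6-H6 and O6-O3 break, O3-C2 rises to a double bond, and C9-C7 and C2-O4 drop to single bonds. Signs aside, the named atoms bear about as much charge at the transition state as at the reactant end of the path. Of every 100 steps computed alike whose named atoms bear about as much charge, signs aside, at the transition state, acetonitrile in the conductor-like model lowers the barrier in 46, leaves it about the same in 36 and raises it in 18: this step is one of the 46 with the lower barrier; in SMD acetonitrile lowers this step's barrier.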